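`COC(=O)C[N:4]=[N+:7]=[N-:5].CO/[CH:3]=[CH:2]/C`

Five atoms make up the ring in which the bonds change: N4, N7 and N5 of the azide chain, and C3 and C2 of the alkene. The reaction as drawn is `COC(=O)C[N:4]=[N+:7]=[N-:5].CO/[CH:3]=[CH:2]/C>>COC(=O)C[N:4]1[N:7]=[N:5][C@H:2](C)[C@H:3]1OC`. The step drawn here, read from left to right, is a 1,3-dipolar cycloaddition of an azide to an alkene. On the left, N4 carries the methylene carbon of the ester arm, N7 bears the formal positive charge and N5 the formal negative charge. C3 carries the methoxy group, C2 carries the methyl group, and the two carbons are joined by a double bond. On the right, all five atoms belong to one closed ring, in which N5 has a double bond to N7. Two bonds form, N4-C3 and N5-C2, and each joins an end of the azide chain to a carbon of the alkene. C3-C2 drops to a single bond, and N4-N7 drops to a single bond. The methoxy group stands on the ring carbon next to N4, the methyl group on the ring carbon next to N5. The drawing leaves open where the transition state lies and how the two new bonds share the change. Charges are IAO charges and bond orders are Wiberg bond orders in the IAO basis. The setting, unless another is named: electronic energy, B3LYP-D3(BJ)/def2-SVP, the gas phase, with a barrier measured from the complex of the two partners. The atoms to watch are N4 and C3 on one side, N5 and C2 on the other. Once 27% of the stretch of the path in which the bonds change lies behind, the electronic energy at B3LYP-D3(BJ)/def2-SVP in the gas phase has come to 20.3 kcal/mol above the complex of the two partners; N4-C3 measures 2.37 Å (bond order 0.16), N5-C2 measures 2.23 Å (0.25). Where does the transition state lie on this stretch? The two forming bonds have made 33% of their change in bond order at the transition state, on average: by that measure (under 40% early, over 60% late) it is early; where it lies on the way, in per cent of the stretch, is another measure; the transition state lies at 39% of the stretch of the path in which the bonds change. Which of the two new bonds has come further at that saddle point? N5-C2 is further along than N4-C3 at the transition state. For the ring of N4, N7, N5, C2 and C3 at this saddle point, the calculation gives a 21.5 kcal/mol barrier above the complex of the two partners, in electronic energy at B3LYP-D3(BJ)/def2-SVP in the gas phase. A second computed value for the same ring is a 25.6 kcal/mol barrier above the complex of the two partners, in electronic energy at ωB97M-V/def2-TZVP//B3LYP-D3(BJ)/def2-SVP in the gas phase. Do N4-C3 and N5-C2 change together or one after the other? Along the path N5-C2 changes before N4-C3. At which points of the stretch is each of them half changed? N5-C2 is half changed at 45% of the stretch of the path in which the bonds change, and N4-C3 is half changed at 62% of that stretch. The path has a single stage. The pair to look at beyond the saddle point is again N5 with C2 and N4 with C3. Once 48% of the stretch of the path in which the bonds change lies behind, the electronic energy at B3LYP-D3(BJ)/def2-SVP in the gas phase has come to 20.6 kcal/mol above the complex of the two partners; N4-C3 measures 2.18 Å (bond order 0.34), N5-C2 measures 1.96 Å (0.54). From the point at 48% of that stretch the energy has 40.6 kcal/mol yet to fall to the minimum at the product end of the path. The step has a reaction energy of -20.0 kcal/mol between the minima at the two ends of the path, in electronic energy at B3LYP-D3(BJ)/def2-SVP in the gas phase.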